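Look at the groups on and beside the atoms that react, here in the drawing: `CS[C:9]1=[C:7](C)[C@H:10]2[N:4]=[N:2][C@:1]1(C)[N:3]=[N:5]2>>CS[c:9]1[c:1](C)[n:2][n:4][cH:10][c:7]1C.[N:5]#[N:3]`. As drawn, from left to right, this step is a retro-Diels-Alder loss of dinitrogen from the bicyclic adduct of an azine and an alkyne. What sits on the two carbons that lose a nitrogen? C1 carries a methyl group and C10 a hydrogen. And beside them? C9, bonded to C1, bears a methylthio group, and C7, bonded to C10, bears a methyl group. What is the molecule on the left? It is a bicycle: three bridges of two atoms each join C1 and C10, namely C9 and C7, N2 and N4, N3 and N5, and each bridge is a double bond. What stands on the right? There are two molecules: a six-membered ring of four carbons and two nitrogens, and dinitrogen. Which bonds are gone? C1-N3 breaks and N5-C10 breaks. Which are new? Every bond on the right joins a pair of atoms already bonded on the left, and no new pair appears. N3-N5, double on the left, is a triple bond on the right. In the ring, C1-N2, C1-C9, C10-N4 and C10-C7 gain double-bond character, and N4-N2 and C7-C9 each lose the double bond drawn on the left and become aromatic. The comparison is of electronic energies in the gas phase; a reaction energy is the difference between the separate, relaxed molecules of the two sides; one set of geometries, optimised at B3LYP-D3(BJ)/def2-SVP, serves both levels. At B3LYP-D3(BJ)/def2-SVP this step's reaction energy is -57.3 kcal/mol; at B3LYP-D3(BJ)/def2-TZVP it is -61.4 kcal/mol: the reaction energy shifts by -4.1 kcal/mol. In this class, with 44 steps counted, the shift has a median of -4.2 kcal/mol, eight of ten from -4.5 kcal/mol to -4.0 kcal/mol; among those counted, this step lies inside that span. On a further step of the class, its reaction energy at B3LYP-D3(BJ)/def2-SVP less 4.2 kcal/mol stands for the one at B3LYP-D3(BJ)/def2-TZVP, usually to within 0.3 kcal/mol, that span's farthest reach from its median; the margin is on the shift between the two levels alone, not on how accurate either level is. For this step the rule yields -57.3 kcal/mol less 4.2 kcal/mol, that is -61.5 kcal/mol; the calculation at B3LYP-D3(BJ)/def2-TZVP has -61.4 kcal/mol; the difference, 0.1 kcal/mol, is inside the margin.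

How often such an estimate holds was counted on some computed cases of the class; for further cases it may hold less often.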